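As drawn, the step `c1cc(-[c:3]2nc[cH:2][n:4][n:6]2)co1.Clc1ccc([C:8]#[CH:5])cc1>>Clc1ccc(-[c:8]2[cH:2]cn[c:3](-c3ccoc3)[cH:5]2)cc1.[N:6]#[N:4]` puts a furan ring on C3 of the triazine and a para-chlorophenyl group on C8 of the alkyne. C2 and C5 each carry a hydrogen; C2 is bonded to N4, and N4 is bonded to N6, which is in turn bonded to C3. The triazine ring holds six atoms, three of them nitrogen. Two bonds form, C2-C8 and C3-C5, and two break, C2-N4 and N6-C3. Each new bond joins a carbon bearing a ring substituent to a carbon bearing hydrogen. N4 and N6 leave as dinitrogen, and a six-membered ring with one nitrogen remains, carrying both the furan ring and the chlorophenyl group.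

As drawn, from left to right, this step is a Diels-Alder reaction of a triazine or pyridazine with an alkyne in which dinitrogen leaves in the same kinetic step. From the saddle point the path followed at this level leads down to the aromatic ring and dinitrogen and passes the bicyclic adduct's geometry without stopping at a minimum.

The saddle point of this step and the minima on both sides were optimised at B3LYP-D3(BJ)/def2-SVP, in gas phase; each other level discussed here is a single point on those geometries. How high does the barrier stand at each of these levels? How far does each number lie from that of the geometry's own level? And what energy separates the two sides of the reaction? Barriers are counted from the separated molecules; unless something else is named they are given in electronic energy, in the gas phase, at B3LYP-D3(BJ)/def2-SVP.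

The series starts from the level of the geometry, with a barrier of 22.2 kcal/mol at B3LYP-D3(BJ)/def2-SVP in the gas phase, in electronic energy, above the separated molecules. Among the single points, the calculation first yields a barrier of 32.1 kcal/mol at B3LYP/def2-SVP//B3LYP-D3(BJ)/def2-SVP in the gas phase, in electronic energy, above the separated molecules. The next pair of levels opens with a barrier of 22.6 kcal/mol at M06-2X/6-31G(d)//B3LYP-D3(BJ)/def2-SVP in the gas phase, in electronic energy, above the separated molecules. Its partner gives a barrier of 23.5 kcal/mol at M06-2X/6-311+G(d,p)//B3LYP-D3(BJ)/def2-SVP in the gas phase, in electronic energy, above the separated molecules. The final pair opens with a barrier of 27.6 kcal/mol at ωB97X-D/def2-TZVP//B3LYP-D3(BJ)/def2-SVP in the gas phase, in electronic energy, above the separated molecules. Its partner closes the series with a barrier of 24.5 kcal/mol at ωB97M-V/def2-TZVP//B3LYP-D3(BJ)/def2-SVP in the gas phase, in electronic energy, above the separated molecules.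

For the two ends of the step, the level of the geometry has a reaction energy of -96.3 kcal/mol at B3LYP-D3(BJ)/def2-SVP in the gas phase, in electronic energy, between the separate, relaxed molecules of the two sides. The single points, in the order used above, begin with a reaction energy of -92.2 kcal/mol at B3LYP/def2-SVP//B3LYP-D3(BJ)/def2-SVP in the gas phase, in electronic energy, between the separate, relaxed molecules of the two sides and a reaction energy of -98.7 kcal/mol at M06-2X/6-31G(d)//B3LYP-D3(BJ)/def2-SVP in the gas phase, in electronic energy, between the separate, relaxed molecules of the two sides. Then stand a reaction energy of -98.3 kcal/mol at M06-2X/6-311+G(d,p)//B3LYP-D3(BJ)/def2-SVP in the gas phase, in electronic energy, between the separate, relaxed molecules of the two sides and a reaction energy of -98.6 kcal/mol at ωB97X-D/def2-TZVP//B3LYP-D3(BJ)/def2-SVP in the gas phase, in electronic energy, between the separate, relaxed molecules of the two sides. The series ends with a reaction energy of -99.5 kcal/mol at ωB97M-V/def2-TZVP//B3LYP-D3(BJ)/def2-SVP in the gas phase, in electronic energy, between the separate, relaxed molecules of the two sides.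

How far, then, does each single point lie from the starting barrier? For the opening single point, with B3LYP-D3(BJ)/def2-SVP as the reference, B3LYP/def2-SVP//B3LYP-D3(BJ)/def2-SVP gives a barrier, counted from the separated molecules, that is 9.9 kcal/mol higher, in electronic energy in the gas phase. Within the next pair, with B3LYP-D3(BJ)/def2-SVP as the reference, M06-2X/6-31G(d)//B3LYP-D3(BJ)/def2-SVP moves the barrier, counted from the separated molecules, by no more than 0.4 kcal/mol, which counts as about the same, in electronic energy in the gas phase. For its partner, with B3LYP-D3(BJ)/def2-SVP as the reference, M06-2X/6-311+G(d,p)//B3LYP-D3(BJ)/def2-SVP gives a barrier, counted from the separated molecules, that is 1.3 kcal/mol higher, in electronic energy in the gas phase. In the final pair, with B3LYP-D3(BJ)/def2-SVP as the reference, ωB97X-D/def2-TZVP//B3LYP-D3(BJ)/def2-SVP gives a barrier, counted from the separated molecules, that is 5.4 kcal/mol higher, in electronic energy in the gas phase. For the closing level, with B3LYP-D3(BJ)/def2-SVP as the reference, ωB97M-V/def2-TZVP//B3LYP-D3(BJ)/def2-SVP gives a barrier, counted from the separated molecules, that is 2.3 kcal/mol higher, in electronic energy in the gas phase.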